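Question: in the step `C[C:5](=[O:1])[SiH2:6]C1CCCC1>>C[C:5][O:1][SiH2:6]C1CCCC1`, which bonds change between the labelled atoms, and how large is the barrier of the step?

C5 is the carbonyl carbon: it carries a methyl group, the doubly bonded O1 and Si6. Si6 carries two hydrogens, C5 and a cyclopentyl ring, which it holds through one ring carbon, and so the silicon has four single bonds. O1 has C5 as its one neighbour. The ring is saturated and counts five carbon atoms. No atom on either side of the arrow is drawn with a formal charge, and both structures hold the same atoms in the same number. The step drawn here, read from left to right, is a 1,2-shift of silicon from carbon to oxygen in an acylsilane.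

Three bonds change in this step, and all three lie among the atoms C5, O1 and Si6. Si6-C5 breaks. Si6-O1 forms as the new bond. C5-O1 drops to a single bond. C5 and O1 are neighbours in the reactant, and so the silicon passes from one atom of the carbonyl group to the other atom of that same group. It takes its two hydrogens and its ring along, and those bonds stay as drawn, as does the methyl group on C5. In the product, O1 bears two single bonds, one to C5 and one to Si6, and it links the carbon and silicon halves of the molecule. C5 now bears the methyl group and O1 alone, and it is drawn with two bonds where the reactant gave it four. Si6 still has four single bonds.

Both barriers are electronic energies in the gas phase, counted from the reactant at its lowest located minimum, on geometries from B3LYP-D3(BJ)/def2-SVP. 36.8 kcal/mol at B3LYP-D3(BJ)/def2-SVP, 29.6 kcal/mol at ωB97M-V/def2-TZVP: this step's barrier moves by -7.2 kcal/mol between the two. The class's own record, 41 steps computed alike: a median move of -6.8 kcal/mol, eight of ten from -7.7 kcal/mol to -6.7 kcal/mol: this step lies inside that span. Add the class's median to a barrier at B3LYP-D3(BJ)/def2-SVP: in eight of ten or more of these steps the sum lay within 0.9 kcal/mol of the barrier at ωB97M-V/def2-TZVP; on a next step of the class allow for as much. For this step the sum is 30.0 kcal/mol and the barrier at ωB97M-V/def2-TZVP 29.6 kcal/mol: 0.4 kcal/mol apart, within the allowance; without the median added the miss is 7.2 kcal/mol; this step is one of the 41 steps counted.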